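Read the drawing first and trust nothing else: `C=C(C)[C:6](=[CH2:7])[C:3](C)(N)[NH2:1]>>C=C(C)[C:6]1([NH2:1])[CH2:7][C:3]1(C)N`. C3 carries a methyl group and two amino groups, one of them N1, and it is joined to C6. C6 bears an isopropenyl group and a double bond to the methylene end C7. C3-C7 forms and C6-N1 forms, C3-N1 breaks, and C6-C7 drops to a single bond. C3, C6 and C7 then make up a three-membered ring, with N1 on C6 and the other amino group still on C3.

What should those groups do? From the structures one would expect the lone pair on the second amino nitrogen to push N1 off C3. The forecaster reasoned that loss of N1 should be the natural first event, and that C3 would become an electrophilic centre. It pictured C7 then attacking C3 and N1 falling onto C6 only at the end. The forecaster argued that C3-N1 cleavage and C3-C7 formation should run largely together, and that C6-N1 would lag clearly behind. That would make two stages through one transition state, with C3-N1 changing before C6-N1. The forecaster judged that the transition state should be central, since C6-N1 would still be unformed there. The barrier should have to cover partial heterolysis of a carbon-nitrogen bond and the onset of a three-membered ring.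

What does the calculation itself say? Energies are given in electronic energy at B3LYP-D3(BJ)/def2-SVP in the gas phase, unless something else is named, and a barrier is counted from the minimum at the reactant end of the path, and the charges are IAO charges and the bond orders are of Wiberg's kind, in the IAO basis.

Where do C3-C7, C6-N1 and C3-N1 stand at a point on the climb? At 25% of the stretch of the path in which the bonds change the electronic energy at B3LYP-D3(BJ)/def2-SVP in the gas phase is 52.1 kcal/mol above the minimum at the reactant end of the path, with C3-C7 at 2.46 Å (bond order 0.01), C6-N1 at 2.14 Å (0.10), C3-N1 at 2.13 Å (0.56).

Where does the transition state lie? The transition state comes at 45% of the stretch of the path in which the bonds change. The blind forecast that the transition state would be central holds: judged by how far the bond changes have come at the transition state, 46% on average (under 40% early, over 60% late), the transition state is central; the per cent of the stretch says where it lies on the way, which is another measure.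

Which is further along at that saddle point, C3-N1 or C3-C7? C3-N1 is further along than C3-C7 at the transition state. And C6-N1 against C3-C7? At the transition state, C3-C7 is less advanced than C6-N1.

How high is that saddle point? The climb comes out as a barrier of 74.7 kcal/mol in electronic energy above the minimum at the reactant end of the path at ωB97M-V/def2-TZVP//B3LYP-D3(BJ)/def2-SVP in the gas phase. Beside it stands a barrier of 71.4 kcal/mol in electronic energy above the minimum at the reactant end of the path at B3LYP-D3(BJ)/def2-SVP in the gas phase. On the height, the blind forecast of 45.0 kcal/mol for the barrier in electronic energy above the minimum at the reactant end of the path at B3LYP-D3(BJ)/def2-SVP in the gas phase came out 26.4 kcal/mol too low.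

Past the saddle point, which carbon holds N1, C3 or C6? At 49% of the stretch of the path in which the bonds change the electronic energy at B3LYP-D3(BJ)/def2-SVP in the gas phase is 69.7 kcal/mol above the minimum at the reactant end of the path, with C3-C7 at 2.39 Å (bond order 0.21), C6-N1 at 1.70 Å (0.67), C3-N1 at 2.34 Å (0.14). At 49% of that stretch the path is not yet at its end: the energy there lies 64.0 kcal/mol above the minimum at the product end of the path. The step has a 5.7 kcal/mol reaction energy in electronic energy between the minima at the two ends of the path at B3LYP-D3(BJ)/def2-SVP in the gas phase.

Do the bonds change together or one after the other? Along the path C3-N1 changes before C3-C7, and along the path C6-N1 changes before C3-C7. The forecast that C3-C7 would keep pace with C3-N1 and leave C6-N1 to form last does not hold: it is C3-C7 that lags. For the two nitrogen bonds, the blind forecast that C3-N1 would change before C6-N1 along the path has the numbers leaning in its favour: they put C3-N1 ahead, though not by enough on every measure for a firm call. The forecast that the path would run in two stages does not hold: the path has a single stage.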